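Start with what is drawn, because you can read a good deal before any energy appears. Here is the reaction: `Fc1c(F)c(F)c([N:3]=[N+:6]=[N-:2])c(F)c1F.CC(=O)[C:4](C)=[CH2:1]>>CC(=O)[C@:4]1(C)[N:2]=[N:6][N:3](c2c(F)c(F)c(F)c(F)c2F)[CH2:1]1`. The alkene `[CH2:1]=[C:4](C)C(C)=O` has a bare methylene end, C1, and its other end, C4, carries a methyl group and an acetyl group. The azide `[N-:2]=[N+:6]=[N:3]c1c(F)c(F)c(F)c(F)c1F` has a pentafluorophenyl ring on N3. The other member of the pair is `[N-:2]=[N+:6]=[N:3]c1ccc(F)cc1`, with a 4-fluorophenyl ring on that same nitrogen, and nothing else differs. Where does the change sit? On N3, an atom that gains a bond. Two bonds form, N3-C1 and N2-C4. C1-C4 drops to a single bond, and N3-N6 drops to a single bond too.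

What would you predict from these structures alone? The forecaster reasoned that five fluorines would withdraw electron density from the azide and would lower both of its frontier levels. It expected the lowered empty level to tighten the main orbital interaction and pull the barrier down. The forecaster thought the ortho fluorines would twist the ring and make bending the azide cheaper. The forecaster also argued that the ring would weaken the azide as a donor toward the alkene, and that this would offset part of the gain. It concluded that the pentafluorophenyl member should have the lower barrier, and it expected the two opposing effects to limit the gap.

Unless the sentence names something else, read every energy as electronic energy at ωB97M-V/def2-TZVP on geometries from B3LYP-D3(BJ)/def2-SVP in the gas phase and every barrier as measured from the separated molecules. The blind forecast that the pentafluorophenyl member would have the lower barrier holds: the barrier in electronic energy above the separated molecules at ωB97M-V/def2-TZVP//B3LYP-D3(BJ)/def2-SVP in the gas phase for the pentafluorophenyl member, 16.3 kcal/mol, is lower than that for the 4-fluorophenyl member, 17.9 kcal/mol. On the size of the gap, the blind forecast of 1.5 kcal/mol for the gap by which the pentafluorophenyl member would lie below the other, both barriers taken in electronic energy above the separated molecules at ωB97M-V/def2-TZVP//B3LYP-D3(BJ)/def2-SVP in the gas phase, came out 0.1 kcal/mol too small, which counts as a hit. Set the two members side by side: the barrier in electronic energy above the separated molecules at ωB97M-V/def2-TZVP//B3LYP-D3(BJ)/def2-SVP in the gas phase of the pentafluorophenyl member lies 1.6 kcal/mol below that of the 4-fluorophenyl member.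

Now turn to the transition states themselves. The charges are IAO charges and the bond orders are of Wiberg's kind, in the IAO basis, at B3LYP-D3(BJ)/def2-SVP. Which bonds should you ask about? Take N3-C1, on the atom that carries the ring, and then N2-C4, at the terminal nitrogen of the azide. In the optimised structures, N2-C4 at the transition state of the pentafluorophenyl member, 2.23 Å, is longer than N3-C1, 2.09 Å. For the other member, N3-C1 at the transition state of the 4-fluorophenyl member, 2.07 Å, is shorter than N2-C4, 2.24 Å. Now put the distances and the charges on the reacting atoms next to each other: the two members are about the same in the N3-C1 distance, the N2-C4 distance, the charge on N3, the charge on N2, the charge on C1 and the charge on C4, all at the transition state. And where do these structures stand on the path? The transition state is early in both members.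

Where does the step end? The reaction energy in electronic energy between the separate, relaxed molecules of the two sides at ωB97M-V/def2-TZVP//B3LYP-D3(BJ)/def2-SVP in the gas phase for the 4-fluorophenyl member, -29.8 kcal/mol, and that for the pentafluorophenyl member, -29.2 kcal/mol, are about the same.

What about the level that produced the geometries? The barrier in electronic energy above the separated molecules at B3LYP-D3(BJ)/def2-SVP in the gas phase for the pentafluorophenyl member, 10.1 kcal/mol, is lower than that for the 4-fluorophenyl member, 11.7 kcal/mol.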